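On the reactant `C[N+:4]([C-:6](c1cccc([N+](=O)[O-])c1)[CH:8]=[CH2:3])=[CH2:9]`, N4 carries the formal positive charge, a methyl group and a double bond to the methylene end C9. Next to it stands C6, with the formal negative charge, a phenyl ring bearing a nitro group, and a vinyl group made of C8 and C3. C9 and C3, the two atoms that meet, carry only hydrogen besides their neighbours in the chain. The product drawn is `C[N:4]1[C:6](c2cccc([N+](=O)[O-])c2)=[CH:8][CH2:3][CH2:9]1`.

The step drawn here, read from left to right, is a 1,5-electrocyclisation of a C-vinyl azomethine ylide.

Which bonds have to change? C9-C3 forms and closes a ring of five atoms: N4, C6, C8, C3 and C9. N4-C9 drops to a single bond, C8-C3 drops to a single bond, and C6-C8 gains double-bond character. How close have the two methylene ends come at the saddle point?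

The optimised saddle point has C9-C3 measuring 2.45 Å at the transition state, against C9-C3 measuring 1.54 Å at the product end of the path.

How far has the new bond come in electronic terms? The bond orders are of Wiberg's kind, in the IAO basis and the charges are IAO charges, at B3LYP-D3(BJ)/def2-SVP. The saddle point has a C9-C3 bond order of 0.41 at the transition state, and C9-C3 has made 31% of its change in bond order.

And the three neighbouring bonds along the chain? There the structure carries an N4-C9 bond order of 1.32, a C8-C3 bond order of 1.48 and a C6-C8 bond order of 1.43.

Does the charge on the two meeting atoms shift on the way up? At the methylene end attached to N4, the calculation has -0.28 e on C9 at the reactant end of the path and -0.23 e on C9 at the transition state. At the vinyl end, the values are -0.35 e on C3 at the reactant end of the path and -0.35 e on C3 at the transition state.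

Where does this saddle point lie between the two ends of the path, and does anything interrupt the path? The transition state is early, and the path has a single stage.

How high is the climb? Barriers are counted from the reactant at its lowest located minimum; unless something else is named they are given in enthalpy, in the gas phase, at ωB97M-V/def2-TZVP//B3LYP-D3(BJ)/def2-SVP. The calculation arrives at a 9.2 kcal/mol barrier in enthalpy above the reactant at its lowest located minimum at ωB97M-V/def2-TZVP//B3LYP-D3(BJ)/def2-SVP in the gas phase.

Does a polar continuum alter that height? Going from the gas phase to the SMD (solvation model based on density) continuum model of acetonitrile at B3LYP-D3(BJ)/def2-SVP, in electronic energy, moves the barrier, counted from the reactant at its lowest located minimum, by 0.6 kcal/mol, which counts as about the same.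

Where does the step end? For the ring closure as drawn, the calculation gives a -44.2 kcal/mol reaction energy in enthalpy between the separate, relaxed molecules of the two sides at ωB97M-V/def2-TZVP//B3LYP-D3(BJ)/def2-SVP in the gas phase.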